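Bonds to sort out in `C(N=C(N)N)(c1c(C)cc2[C:3](=[CH2:8])C(S(c2c1)(=O)=O)(C)C)=O.C1C[CH:6]CCC1>>[CH2:8]([CH:6]1CCCCC1)[C:3]1C(C)(C)S(=O)(c2cc(C(N=C(N)N)=O)c(C)cc21)=O`: C8-C6 forms, joining the methylene carbon C8 of the substrate to the radical carbon C6 of the cyclohexyl radical. No bond breaks as drawn. C8-C3 drops to a single bond, and the product is drawn with its radical centre on C3.

What happens here is an attack of a carbon radical on the methylene end of a vinyl arene.

Now the neighbours. C8 carries two hydrogens and is bonded to C3 alone among the heavy atoms. C3 is bonded to an arene carbon and to a carbon bearing two methyl groups. C6 carries one hydrogen and has two ring carbons beside it. The substrate has a five-membered ring made of two arene carbons, the sulfonyl sulfur, the dimethyl-substituted carbon and the carbon with the exocyclic double bond. The arene also bears a methyl group and an acyl guanidine chain.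

Open questions for the transition state: how close are C8 and C6 there, and how far has C8-C3 stretched? The transition state has C8-C6 at 2.32 Å in the transition structure, with C8-C3 measuring 1.35 Å at the saddle. Beside these stands C8-C3 measuring 1.33 Å at the path's start. On the other side come C8-C3 measuring 1.49 Å at the product end of the path and C8-C6 measuring 1.55 Å at the product end.

For the energies, the measure is gas-phase electronic energy, from the partners' complex. A neural network potential named OrbMol v2 supplied both energies and geometries.

How high is the climb to this saddle point? The addition faces a 6.3 kcal/mol barrier. And where does the step finish, relative to the reactants? The calculation assigns it a reaction energy of -26.0 kcal/mol, from start to end of the path. Only one starting conformer and arrangement of the partners was followed. The potential was trained to match ωB97M-V with def2-TZVPD.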